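Notes to self, for rereading: `CN(C)C(=O)c1cccc(-[n:4]2[n:3][n:7][c:5](C)[n:9]2)c1>>CN(C)C(=O)c1cccc([N-:4][N+:9]#[C:5]C)c1.[N:7]#[N:3]`.

The forecaster pictured an aromatic five-membered ring being pulled apart into a small triple-bonded molecule and a high-energy dipole.

Now, what the drawing itself says. The ring holds five atoms, in the order N4, N3, N7, C5, N9, and N9 closes back onto N4. N4 carries the aryl group, and that aryl group has a dimethylamide group in the meta position. C5 carries the methyl group. Going round the ring, C5 is bonded to N7 and N9, N4 is bonded to N3 and N9, and N3 is bonded to N7. On the right of the arrow, C5-N7 and N4-N3 break. Cutting both lifts the N3 and N7 pair out whole, and it leaves as dinitrogen, drawn with a triple bond. N9 keeps both of its ring neighbours, so N4, N9 and C5 stay connected as a chain. In that chain N4 has the negative formal charge and still holds the aryl group, N9 has the positive formal charge, and C5 keeps its methyl group and is drawn with a triple bond to N9.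

The step drawn here, read from left to right, is a loss of dinitrogen from a 2,5-disubstituted tetrazole to a nitrile imine.

Three questions to carry along: how high is the barrier, how long are the two breaking bonds at the saddle point, and where on the path does the saddle point sit?

The forecaster reasoned that the very strong triple bond of dinitrogen would help the step along. Against that, it expected the loss of the ring's aromatic character and the creation of a high-energy dipole to weigh on the step. The forecaster concluded that the step should carry a barrier to match, and it guessed a single figure for it. The forecaster reasoned that the ring would have to be almost disassembled before the dinitrogen triple bond and the conjugation of the dipole could be established. The transition state should therefore be late, in its reading of the structures. The forecaster expected both breaking bonds to be clearly stretched at the saddle point. It also expected C5-N7 to be the longer of the two. The forecaster reasoned that carbon would release the departing nitrogen more readily than the neighbouring nitrogen would.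

On to the calculation, and the height of the saddle point comes up straight away. Barriers are counted from the minimum at the reactant end of the path; unless something else is named they are given in electronic energy, in the gas phase, at PBE0-D3(BJ)/def2-SVP//B3LYP-D3(BJ)/def2-SVP. Keeping the structures of the saddle point and of the minima on both sides as B3LYP-D3(BJ)/def2-SVP gave them, the barrier in electronic energy above the minimum at the reactant end of the path in the gas phase is 38.5 kcal/mol at B3LYP-D3(BJ)/def2-SVP, 37.8 kcal/mol at B3LYP/6-31G(d), 46.9 kcal/mol at M06-2X/6-31G(d), 44.7 kcal/mol at PBE0-D3(BJ)/def2-TZVP and 46.9 kcal/mol at PBE0-D3(BJ)/def2-SVP. The blind forecast of 40.0 kcal/mol for the barrier in electronic energy above the minimum at the reactant end of the path at PBE0-D3(BJ)/def2-SVP//B3LYP-D3(BJ)/def2-SVP in the gas phase came out 6.9 kcal/mol too low.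

The far end of the path is next: the calculation arrives at a reaction energy in electronic energy between the minima at the two ends of the path at PBE0-D3(BJ)/def2-SVP//B3LYP-D3(BJ)/def2-SVP in the gas phase that comes to 26.3 kcal/mol.

The medium is a separate check, with two continuum treatments of each solvent. Going from the gas phase to a conductor-like polarizable continuum model of acetonitrile at B3LYP-D3(BJ)/def2-SVP, in electronic energy, moves the barrier, counted from the reactant at its lowest located minimum, by 0.7 kcal/mol, which counts as about the same. Going from the gas phase to the SMD (solvation model based on density) continuum model of acetonitrile at B3LYP-D3(BJ)/def2-SVP, in electronic energy, raises the barrier, counted from the reactant at its lowest located minimum, by 1.5 kcal/mol. Toluene gets the same pair of treatments. Going from the gas phase to a conductor-like polarizable continuum model of toluene at B3LYP-D3(BJ)/def2-SVP, in electronic energy, moves the barrier, counted from the reactant at its lowest located minimum, by 0.5 kcal/mol, which counts as about the same. Going from the gas phase to the SMD (solvation model based on density) continuum model of toluene at B3LYP-D3(BJ)/def2-SVP, in electronic energy, raises the barrier, counted from the reactant at its lowest located minimum, by 1.3 kcal/mol.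

Now the saddle point itself, one breaking bond at a time. For the carbon-nitrogen bond, the optimised structures have a C5-N7 distance of 1.36 Å at the reactant end of the path and a C5-N7 distance of 1.78 Å at the transition state. The forecast of 2.05 Å for C5-N7 came out 0.27 Å too long. The nitrogen-nitrogen bond shows an N4-N3 distance of 1.33 Å at the reactant end of the path and an N4-N3 distance of 2.19 Å at the transition state. The forecast of 1.95 Å for N4-N3 came out 0.24 Å too short.

Bond orders come next, and charges with them. By bond order is meant the Wiberg bond order in the IAO basis, by charge the IAO charge, at B3LYP-D3(BJ)/def2-SVP. At the saddle point, the bond order of C5-N7 at the transition state, 0.54, is larger than that of N4-N3, 0.31. The two bonds that are drawn triple on the right of the arrow appear in the calculation with a bond order of 2.51 for N3-N7 at the transition state and a bond order of 1.91 for C5-N9. On the atoms, the computed structures have N4 with a charge of 0.15 e at the reactant end of the path and N4 with a charge of -0.18 e at the transition state. Among the departing pair there is N7 with a charge of -0.21 e at the reactant end of the path and N7 with a charge of -0.05 e at the transition state.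

How far have the bonds come, and in what manner? Along the path the bonds change in one stage. Along the path N4-N3 changes before C5-N7. C5-N7 stands at 59% of its change in bond order at the transition state, and N4-N3 stands at 76% of its change in bond order. The two breaking bonds have made 68% of their change in bond order on average. The blind forecast that the transition state would be late holds: this is a late transition state. This step's reaction energy is better taken from ωB97M-V/def2-TZVP, which on the same geometries gives +18.4 kcal/mol. ωB97M-V/def2-TZVP also gives this step a barrier of 46.0 kcal/mol, though it may overshoot there.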